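`C[C:8](=[O:4])[SiH2:6]C1CCCC1`

Before any energy comes into it, read the molecule. C8 carries a methyl group and a double bond to O4, and its third neighbour is Si6. Si6 in turn holds two hydrogens and a cyclopentyl ring. With labels on the reacting atoms, the step is drawn as `C[C:8](=[O:4])[SiH2:6]C1CCCC1>>C[C:8][O:4][SiH2:6]C1CCCC1`. The step drawn here, read from left to right, is a 1,2-shift of silicon from carbon to oxygen in an acylsilane. Comparing the two sides, Si6-C8 breaks and Si6-O4 forms. C8-O4 drops to a single bond. In the product as drawn, C8 is left with two neighbours, the methyl group and O4, and O4 is bonded to both C8 and Si6. The methyl group, the two hydrogens on Si6 and the cyclopentyl ring are drawn alike on both sides.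

So what does it cost to get this silicon across? One saddle point can carry several barrier numbers, each correct for its own count. How high is the climb, where does the count start, and how far does the number move with the method?

First the bookkeeping: barriers are counted from the reactant at its lowest located minimum; unless something else is named they are given in electronic energy, in the gas phase, at ωB97M-V/def2-TZVP//B3LYP-D3(BJ)/def2-SVP. The calculation finds a barrier of 29.6 kcal/mol in electronic energy above the reactant at its lowest located minimum at ωB97M-V/def2-TZVP//B3LYP-D3(BJ)/def2-SVP in the gas phase.

Where does that count start? At the reactant itself, the one molecule that goes in. A count can also start on the path itself. That count gives a barrier of 29.6 kcal/mol in electronic energy above the minimum at the reactant end of the path at ωB97M-V/def2-TZVP//B3LYP-D3(BJ)/def2-SVP in the gas phase.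

Now leave the structures alone and change only the method used for the energy. With the saddle point and the minima on both sides kept as optimised at B3LYP-D3(BJ)/def2-SVP, the barrier in electronic energy above the reactant at its lowest located minimum in the gas phase comes to 36.8 kcal/mol at B3LYP-D3(BJ)/def2-SVP, 32.3 kcal/mol at PBE0-D3(BJ)/def2-TZVP, 36.5 kcal/mol at ωB97X-D/6-311+G(d,p) and 29.6 kcal/mol at ωB97M-V/def2-TZVP. Next, take each of two methods against the one that made the geometries. Set against B3LYP-D3(BJ)/def2-SVP, PBE0-D3(BJ)/def2-TZVP//B3LYP-D3(BJ)/def2-SVP lowers the barrier, counted from the reactant at its lowest located minimum, by 4.5 kcal/mol, both in electronic energy in the gas phase. Set against B3LYP-D3(BJ)/def2-SVP, ωB97X-D/6-311+G(d,p)//B3LYP-D3(BJ)/def2-SVP moves the barrier, counted from the reactant at its lowest located minimum, by 0.3 kcal/mol, which counts as about the same, both in electronic energy in the gas phase.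

Where does the step lead? It arrives at `C[C]O[SiH2]C1CCCC1`. The step shows a reaction energy in electronic energy between the minima at the two ends of the path at B3LYP-D3(BJ)/def2-SVP in the gas phase that comes to 33.4 kcal/mol. The step also shows a reaction energy in electronic energy between the minima at the two ends of the path at ωB97M-V/def2-TZVP//B3LYP-D3(BJ)/def2-SVP in the gas phase that comes to 27.2 kcal/mol.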